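`CC(=O)O[C:8]([CH:2]=[CH2:5])=[CH2:1].O=C[CH:3]=[CH2:9]`

Which bonds have to be made here, and which have to give way? Two new bonds are needed: C5-C9 forms, and C1-C3 forms. Along with them, C5-C2 drops to a single bond, C8-C1 drops to a single bond and C9-C3 drops to a single bond, while C2-C8 rises to a double bond. The partners are `CC(=O)O[C:8]([CH:2]=[CH2:5])=[CH2:1]`, whose C8 bears the acetoxy group, and `O=C[CH:3]=[CH2:9]`, whose C3 bears the aldehyde group. The product `CC(=O)O[C:8]1=[CH:2][CH2:5][CH2:9][C@@H:3](C=O)[CH2:1]1` is a six-membered carbocycle in which the aldehyde group stays on C3 and the acetoxy group on C8.

What has to be known about the saddle point? Its shape comes from an optimisation at B3LYP-D3(BJ)/def2-SVP in the gas phase: the reacting atoms form a ring of six atoms, endo, with the diene unit s-cis. The minima on both sides were optimised in the same way. Every other level named below is a single point on those geometries.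

How high is the barrier, then? That question has no meaning until a convention is fixed: what follows is electronic energy at B3LYP-D3(BJ)/def2-SVP in the gas phase wherever nothing else is named, with each barrier counted from the separated molecules. A sceptic asks at once how far the number depends on the level chosen, and whether a change of basis set or of functional alters it.

What does removal of the correction term from the geometry's own level do? In the calculation, set against B3LYP-D3(BJ)/def2-SVP, B3LYP/def2-SVP//B3LYP-D3(BJ)/def2-SVP raises the barrier, counted from the separated molecules, by 10.3 kcal/mol, both in electronic energy in the gas phase. What of another basis set with the original functional? Here, set against B3LYP-D3(BJ)/def2-SVP, B3LYP-D3(BJ)/6-31G(d)//B3LYP-D3(BJ)/def2-SVP moves the barrier, counted from the separated molecules, by 0.3 kcal/mol, which counts as about the same, both in electronic energy in the gas phase. And the triple-zeta basis? For that one, set against B3LYP-D3(BJ)/def2-SVP, B3LYP-D3(BJ)/def2-TZVP//B3LYP-D3(BJ)/def2-SVP raises the barrier, counted from the separated molecules, by 4.7 kcal/mol, both in electronic energy in the gas phase. Two further levels remain to be asked about. For one of them, set against B3LYP-D3(BJ)/def2-SVP, M06-2X/6-311+G(d,p)//B3LYP-D3(BJ)/def2-SVP raises the barrier, counted from the separated molecules, by 4.8 kcal/mol, both in electronic energy in the gas phase. For the other, set against B3LYP-D3(BJ)/def2-SVP, ωB97X-D/def2-SVP//B3LYP-D3(BJ)/def2-SVP raises the barrier, counted from the separated molecules, by 4.3 kcal/mol, both in electronic energy in the gas phase.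

With the shifts known, what are the barriers themselves? The geometry's own level yields a 7.9 kcal/mol barrier in electronic energy above the separated molecules at B3LYP-D3(BJ)/def2-SVP in the gas phase. The single points, in the same order, begin with an 18.2 kcal/mol barrier in electronic energy above the separated molecules at B3LYP/def2-SVP//B3LYP-D3(BJ)/def2-SVP in the gas phase. Next stands a 7.6 kcal/mol barrier in electronic energy above the separated molecules at B3LYP-D3(BJ)/6-31G(d)//B3LYP-D3(BJ)/def2-SVP in the gas phase. Then comes a 12.6 kcal/mol barrier in electronic energy above the separated molecules at B3LYP-D3(BJ)/def2-TZVP//B3LYP-D3(BJ)/def2-SVP in the gas phase. The computed value after that is a 12.6 kcal/mol barrier in electronic energy above the separated molecules at M06-2X/6-311+G(d,p)//B3LYP-D3(BJ)/def2-SVP in the gas phase. The series of barriers closes with a 12.2 kcal/mol barrier in electronic energy above the separated molecules at ωB97X-D/def2-SVP//B3LYP-D3(BJ)/def2-SVP in the gas phase.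

And what does the step release or cost between its two sides? The optimisation level has a -46.8 kcal/mol reaction energy in electronic energy between the separate, relaxed molecules of the two sides at B3LYP-D3(BJ)/def2-SVP in the gas phase. The single points start with a -38.9 kcal/mol reaction energy in electronic energy between the separate, relaxed molecules of the two sides at B3LYP/def2-SVP//B3LYP-D3(BJ)/def2-SVP in the gas phase. There follows a -47.0 kcal/mol reaction energy in electronic energy between the separate, relaxed molecules of the two sides at B3LYP-D3(BJ)/6-31G(d)//B3LYP-D3(BJ)/def2-SVP in the gas phase. The fourth entry is a -39.3 kcal/mol reaction energy in electronic energy between the separate, relaxed molecules of the two sides at B3LYP-D3(BJ)/def2-TZVP//B3LYP-D3(BJ)/def2-SVP in the gas phase. After it stands a -48.3 kcal/mol reaction energy in electronic energy between the separate, relaxed molecules of the two sides at M06-2X/6-311+G(d,p)//B3LYP-D3(BJ)/def2-SVP in the gas phase. The remaining single point has a -55.0 kcal/mol reaction energy in electronic energy between the separate, relaxed molecules of the two sides at ωB97X-D/def2-SVP//B3LYP-D3(BJ)/def2-SVP in the gas phase.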